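At the reactant end of the path, before any bond has started to change, there stands one molecule, built on a five-membered ring of one carbon and four nitrogens. The reaction, with its reacting atoms labelled, is `C[c:8]1[n:3][n:2][n:5](-c2ccccc2[N+](=O)[O-])[n:7]1>>C[C:8]#[N+:7][N-:5]c1ccccc1[N+](=O)[O-].[N:3]#[N:2]`.

As drawn, from left to right, this step is a loss of dinitrogen from a 2,5-disubstituted tetrazole to a nitrile imine.

Going round the ring from its carbon, the atoms run C8, N3, N2, N5, N7 and back to C8. C8 carries a methyl group. N5 carries a phenyl ring, and that phenyl ring bears a nitro group at the ortho position, on the carbon next to the one attached to N5. N3, N2 and N7 carry no substituent. The two ring atoms that bear groups are separated by N7 on one side and by N3 and N2 on the other. The methyl group thus stands next to N3 and N7, and the ortho-nitrophenyl group next to N2 and N7.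

Two ring bonds break in this step. C8-N3 breaks. N5-N2 breaks. These two cuts take N3 and N2 out of the ring as one unit, and that unit leaves as dinitrogen, `[N:3]#[N:2]`. N2-N3 is a ring bond in the tetrazole and is drawn as a triple bond in dinitrogen. C8-N7 is likewise a ring bond in the tetrazole and is drawn as a triple bond in the nitrile imine, `CC#[N+][N-]c1ccccc1[N+](=O)[O-]`. No bond forms between atoms that were apart in the reactant.

The fifth ring bond, between N5 and N7, is present on both sides of the arrow. What remains of the ring is an open chain: the methyl group on C8, then N7, then N5 with its ortho-nitrophenyl group. As drawn, N7 bears a formal positive charge and N5 a formal negative charge, and the ring atoms of the tetrazole bear no formal charge. Each of the five ring atoms stands in one or two of the four changes: C8, N3 and N2 in two each, N5 and N7 in one each. The nitro group is drawn alike on both sides. The drawn ends give the bonds that change, and how far each has come at the saddle point is a matter for the calculation.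

At B3LYP-D3(BJ)/def2-SVP in the gas phase: electronic energies, counted from the minimum at the reactant end of the path; a bond's progress is the share made of its change in Wiberg bond order between the path's two ends. 33.7 kcal/mol up to the saddle point, +10.1 kcal/mol from end to end of the path. At the saddle point C8-N3 measures 1.76 Å (bond order 0.54) and N5-N2 measures 2.20 Å (bond order 0.29). On the mean the two breaking bonds have come 68% of their way at the saddle point; the 74 steps of its class computed alike show a median of 68%, eight of ten between 67% and 71%: this step lies at that median. Up to a reaction energy of +20.4 kcal/mol, their median, these steps make up the less uphill half, with saddle points at a median of 68%; the other half at 69%: within a point of each other: in this class the two halves do not part; this step is of the less uphill half. Over 87 classes computed alike the classes' saddle points lie at a median of 27% in the most downhill third of the classes, by their median reaction energies (-107.9 kcal/mol to -31.5 kcal/mol), of 39% in the middle third and of 51% in the third at the uphill end (-9.5 kcal/mol to +39.7 kcal/mol); this step's class, at +20.4 kcal/mol, stands in the last third; for related steps textbooks know this direction, the more downhill the earlier the saddle point, as the Hammond postulate. Within 3 points of the median of this step's class: there lie eight of ten or more of its steps, and so much a next step of the class has to allow for.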